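A: Begin at the reactant end of the path, with the ring as drawn: `CC(C)[C@:8]1(C)[C:1](C)=[CH:7][C:6]1=O`. The drawn ring has four atoms, all carbon. Going round it, they are C8, C1, C7 and C6. C6 carries the carbonyl oxygen, and C1 and C7 share the double bond. C1 carries a methyl group, and C8 carries a methyl group and an isopropyl group.

B: And what is it drawn going to?

A: The step reads `CC(C)[C@:8]1(C)[C:1](C)=[CH:7][C:6]1=O>>CC(C)/[C:8](C)=[C:1](\C)[CH:7]=[C:6]=O`.

B: How do you name it?

A: As drawn, from left to right, this step is an electrocyclic ring opening of a cyclobutenone to a vinylketene.

B: Then read the bonds off the two sides. What has to break?

A: C6-C8 breaks, and the right-hand side has no ring. C7-C1 drops to a single bond. C1-C8 rises to a double bond. C6-C7 rises to a double bond too. C6 keeps its oxygen, so on the right it has a double bond on each side. The methyl group stays on C1, and the methyl and isopropyl groups stay on C8.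

B: In what terms are we counting?

A: Here the level is B3LYP-D3(BJ)/def2-SVP in the gas phase, energies are told in electronic energy and a barrier is measured from the minimum at the reactant end of the path, save where something else is named. By bond order is meant the Wiberg bond order in the IAO basis.

B: Take C6-C8, the bond that breaks. What length and bond order does it have at the opening of the stretch in which the bonds change, and where does the energy stand there?

A: Once 2% of the stretch of the path in which the bonds change lies behind, the electronic energy at B3LYP-D3(BJ)/def2-SVP in the gas phase has come to 13.3 kcal/mol above the minimum at the reactant end of the path; C6-C8 measures 1.66 Å (bond order 0.84).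

B: How high is the barrier for breaking open the ring?

A: The calculation gives a barrier of 29.7 kcal/mol at B3LYP-D3(BJ)/def2-SVP in the gas phase, in electronic energy, above the minimum at the reactant end of the path. Right beside it stands a barrier of 32.8 kcal/mol at ωB97M-V/def2-TZVP//B3LYP-D3(BJ)/def2-SVP in the gas phase, in electronic energy, above the minimum at the reactant end of the path.

B: Where does the transition state lie?

A: The transition state comes at 52% of the stretch of the path in which the bonds change.

B: And how far has C6-C8 gone at that saddle point?

A: At the transition state the breaking bond stands at 59% of its change in bond order; under 40% counts as early and over 60% as late, so it is central; the per cent of the stretch measures something else, the place on the way.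

B: At what place on the stretch does C6-C8 reach the midpoint of its change?

A: C6-C8 reaches half of its change at 47% of the stretch of the path in which the bonds change. Along the path the bonds change in one stage.

B: Stay with C6-C8. What length, bond order and energy belong to the closing point of the stretch?

A: Once 97% of the stretch of the path in which the bonds change lies behind, the electronic energy at B3LYP-D3(BJ)/def2-SVP in the gas phase has come to 19.8 kcal/mol above the minimum at the reactant end of the path; C6-C8 measures 2.56 Å (bond order 0.10). The point at 97% of that stretch is not the path's end: its energy stands 17.3 kcal/mol above the minimum at the product end of the path. The step as a whole carries a reaction energy of 2.5 kcal/mol at B3LYP-D3(BJ)/def2-SVP in the gas phase, in electronic energy, between the minima at the two ends of the path.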